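`COC(=O)[CH:8]=[N+:2]=[N-:1].FC(F)(F)[C:9]#[N:5]>>COC(=O)[C@@H:8]1[N:2]=[N:1][N:5]=[C:9]1C(F)(F)F`

`[CH2:8]=[N+:2]=[N-:1].FC(F)(F)[C:9]#[N:5]>>FC(F)(F)[C:9]1=[N:5][N:1]=[N:2][CH2:8]1`

The pair shown is made of two reactions of a single class: each time, from left to right as drawn, a 1,3-dipolar cycloaddition of a diazo compound to a cyano group.

The single change between the two reactions stands on C8: in the methoxycarbonyl member this carbon carries a methoxycarbonyl group and one hydrogen, and in the hydrogen member a second hydrogen takes the place of that group. The left-hand side of each reaction holds two separate molecules: the diazo compound, with its chain of C8, N2 and N1, and a cyano compound, in which C9 is triply bonded to N5 and carries a trifluoromethyl group. The right-hand side holds one molecule, with a five-membered ring of C8, N2, N1, N5 and C9. The new bonds of the right-hand side are C8-C9 and N1-N5, and they are the same in both members. C8-N2 drops to a single bond, and the triple bond C9-N5 stands as a double bond in the ring. The formal charges on N2 and N1 are gone. The changed group sits directly on C8, an atom whose bonds change, on the left-hand side and on the right-hand side alike; in the ring, that atom is bonded to N2 and C9.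

Both reaction energies are defined alike: the difference between the separate, relaxed molecules of the two sides, with the left-hand side subtracted; gas phase and electronic energy are common to the four reaction energies; reaction energies are ranked with their signs, the more negative being the lower, and not ranked at 1.0 kcal/mol or less apart; reactants and products keep the structures optimised at B3LYP-D3(BJ)/def2-SVP, at whichever level their energy is computed. Taken at M06-2X/def2-TZVP, the reaction energy is -6.6 kcal/mol in the methoxycarbonyl member's case and -19.3 kcal/mol in the hydrogen member's; the difference comes to 12.7 kcal/mol, and the lower value belongs to the hydrogen member. At ωB97M-V/def2-TZVP, -11.4 kcal/mol is computed as the reaction energy of the methoxycarbonyl member, -22.9 kcal/mol as that of the hydrogen member; the hydrogen member's reaction energy is the lower of the two, by 11.5 kcal/mol. Run the hydrogen member's reaction forwards and the methoxycarbonyl member's backwards, on paper: the energy of that exchange is the hydrogen member's reaction energy less the methoxycarbonyl member's. On going from M06-2X/def2-TZVP to ωB97M-V/def2-TZVP the reaction energy of the methoxycarbonyl member shifts by -4.8 kcal/mol, the one of the hydrogen member by -3.6 kcal/mol; the difference was -12.7 kcal/mol and becomes -11.5 kcal/mol: a change of 1.2 kcal/mol. In this class, where 50 pairs of 40 reactions are counted, the median sizes are 4.2 kcal/mol for the shift of a reaction energy and 0.4 kcal/mol for the change of a difference; in eight pairs out of ten the change stays at 0.7 kcal/mol or less; ranking is possible at M06-2X/def2-TZVP for 40 pairs: at ωB97M-V/def2-TZVP the ranking comes out the same in 36, opposite in none, too close to call in 4; this pair is one of the pairs counted for the class. If a further pair from the class is to be judged, take the difference as it stands at M06-2X/def2-TZVP and use that value at ωB97M-V/def2-TZVP: eight pairs out of ten stay within 0.7 kcal/mol; the ranking is kept in 36 of 40 ranked pairs; a difference changes by 0.4 kcal/mol in the median, a reaction energy on its own shifts by 4.2 kcal/mol: at least twice as much; the accuracy of either level is not what these counts test. Carried over unchanged, this pair's difference would be off by 1.2 kcal/mol, outside the 0.7 kcal/mol allowed; at M06-2X/def2-TZVP as at ωB97M-V/def2-TZVP, the lower reaction energy belongs to the hydrogen member.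

How often such an estimate holds was counted on some computed cases of the class; for further cases it may hold less often.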